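Exam question: how high is the barrier of the step below at each of four levels of theory, and by how much does each number differ from that of the level at which the geometry was found?

The reaction as drawn is `C[C:1](=[O:9])[C:8](c1ccccn1)=[C:3]=[O:2].C1C[C:10](=[O:7])C1>>C[C:1]1=[C:8](c2ccccn2)[C:3](=[O:2])[O:7][C:10]2(CCC2)[O:9]1`. On the left, C1 carries a methyl group and the carbonyl oxygen O9. C1 is joined to C8, which bears a pyridine ring and is doubly bonded to C3, the central carbon of the ketene unit. The partner is a four-membered ring ketone, with C10 in the ring and O7 on C10.

Two bonds form, O9-C10 and C3-O7. C10-O7 drops to a single bond, as do O9-C1 and C8-C3, and C1-C8 rises to a double bond. C1, C8, C3, O7, C10 and O9 then make up a six-membered ring, and C10 belongs to this ring and to the four-membered ring alike.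

The step drawn here, read from left to right, is a [4+2] cycloaddition of an alpha-oxoketene with a carbonyl compound to a 1,3-dioxin-4-one.

The saddle point of this step and the minima on both sides were optimised at B3LYP-D3(BJ)/def2-SVP in the gas phase, and every other level here is a single point on those structures. What barrier does the geometry's own level give? What do the other levels give on the same structures, and what reaction energies go with them?

Barriers are counted from the separated molecules; unless something else is named they are given in electronic energy, in the gas phase, at B3LYP-D3(BJ)/def2-SVP. For this step the calculation gives a barrier in electronic energy above the separated molecules at B3LYP-D3(BJ)/def2-SVP in the gas phase that comes to 3.5 kcal/mol. The first single point, on the same basis set, yields a barrier in electronic energy above the separated molecules at B3LYP/def2-SVP//B3LYP-D3(BJ)/def2-SVP in the gas phase that comes to 10.9 kcal/mol. A change of basis set gives a barrier in electronic energy above the separated molecules at B3LYP-D3(BJ)/def2-TZVP//B3LYP-D3(BJ)/def2-SVP in the gas phase that comes to 7.7 kcal/mol. A change of both functional and basis set leads to a barrier in electronic energy above the separated molecules at M06-2X/6-31G(d)//B3LYP-D3(BJ)/def2-SVP in the gas phase that comes to 4.8 kcal/mol.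

Now the two sides of the step. The geometry's own level gives a -28.9 kcal/mol reaction energy in electronic energy between the separate, relaxed molecules of the two sides at B3LYP-D3(BJ)/def2-SVP in the gas phase. The first single point yields a -21.7 kcal/mol reaction energy in electronic energy between the separate, relaxed molecules of the two sides at B3LYP/def2-SVP//B3LYP-D3(BJ)/def2-SVP in the gas phase. The change of basis set brings a -20.8 kcal/mol reaction energy in electronic energy between the separate, relaxed molecules of the two sides at B3LYP-D3(BJ)/def2-TZVP//B3LYP-D3(BJ)/def2-SVP in the gas phase. The change of both functional and basis set brings a -35.6 kcal/mol reaction energy in electronic energy between the separate, relaxed molecules of the two sides at M06-2X/6-31G(d)//B3LYP-D3(BJ)/def2-SVP in the gas phase.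

By how much does each barrier differ from that of the geometry's own level? The dispersion term comes first: at B3LYP-D3(BJ)/def2-SVP, in electronic energy, the D3(BJ) dispersion term lowers the barrier, counted from the separated molecules, by 7.5 kcal/mol. Then comes the basis set: in electronic energy in the gas phase, the change from B3LYP-D3(BJ)/def2-SVP to B3LYP-D3(BJ)/def2-TZVP//B3LYP-D3(BJ)/def2-SVP raises the barrier, counted from the separated molecules, by 4.2 kcal/mol. Last, with functional and basis set both changed, in electronic energy in the gas phase, the change from B3LYP-D3(BJ)/def2-SVP to M06-2X/6-31G(d)//B3LYP-D3(BJ)/def2-SVP raises the barrier, counted from the separated molecules, by 1.4 kcal/mol. Outside that comparison, ωB97M-V/def2-TZVP, which benchmarks usually find more accurate, gives this step a reaction energy of -28.1 kcal/mol on the same geometries. ωB97M-V/def2-TZVP also gives this step a barrier of 6.9 kcal/mol, though there it is not clearly the better level.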